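`F[C:6]([CH:8]=[CH2:4])=[CH2:5].O=C1C=C(F)C(=O)[CH:9]=[CH:7]1`

Student: If a paper quotes a barrier for this cycloaddition, how does that number depend on the level named beside it?

Let us begin with the bonds. C4-C7 forms and C5-C9 forms. These join the two methylene ends of the diene `[CH2:4]=[CH:8][C:6](=[CH2:5])F` to the unsubstituted carbon-carbon double bond of the quinone `O=C1[CH:7]=[CH:9]C(=O)C(F)=C1`. Within the diene, C4-C8 drops to a single bond and C6-C5 drops to a single bond, while C8-C6 rises to a double bond. In the quinone, C7-C9 drops to a single bond. With labels the whole change reads `F[C:6]([CH:8]=[CH2:4])=[CH2:5].O=C1C=C(F)C(=O)[CH:9]=[CH:7]1>>O=C1C=C(F)C(=O)[C@@H:9]2[CH2:5][C:6](F)=[CH:8][CH2:4][C@H:7]12`. C6 carries a fluorine throughout. The other fluorine stands on the side of the quinone that takes no part. The product `O=C1C=C(F)C(=O)[C@@H:9]2[CH2:5][C:6](F)=[CH:8][CH2:4][C@H:7]12` has two six-membered rings sharing the C7-C9 edge.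

At the saddle point the reacting atoms C4, C8, C6, C5, C9 and C7 form a ring of six atoms, and the approach is endo. That saddle point and the minima on both sides of it were optimised at B3LYP-D3(BJ)/def2-SVP in the gas phase. The three further levels are single points on those same structures.

What remains open? How does the barrier differ when we leave the level of the geometries for each of the other three? What barrier does each level give? Does the reaction energy differ from level to level as well?

Before any energy, a convention: energies are given in electronic energy at B3LYP-D3(BJ)/def2-SVP in the gas phase, unless something else is named, and a barrier is counted from the separated molecules.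

Now the shifts, one level at a time. Set against B3LYP-D3(BJ)/def2-SVP, M06-2X/6-311+G(d,p)//B3LYP-D3(BJ)/def2-SVP raises the barrier, counted from the separated molecules, by 3.8 kcal/mol, both in electronic energy in the gas phase. Next, set against B3LYP-D3(BJ)/def2-SVP, ωB97M-V/def2-TZVP//B3LYP-D3(BJ)/def2-SVP raises the barrier, counted from the separated molecules, by 6.6 kcal/mol, both in electronic energy in the gas phase. And for the remaining level, set against B3LYP-D3(BJ)/def2-SVP, ωB97X-D/def2-TZVP//B3LYP-D3(BJ)/def2-SVP raises the barrier, counted from the separated molecules, by 7.7 kcal/mol, both in electronic energy in the gas phase.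

With the shifts in hand, the barriers themselves can be set down in the same order: the barrier in electronic energy above the separated molecules in the gas phase, always with the saddle point and the minima on both sides as optimised at B3LYP-D3(BJ)/def2-SVP, comes to 8.1 kcal/mol at B3LYP-D3(BJ)/def2-SVP, 11.9 kcal/mol at M06-2X/6-311+G(d,p), 14.7 kcal/mol at ωB97M-V/def2-TZVP and 15.8 kcal/mol at ωB97X-D/def2-TZVP.

Last come the reaction energies, from the two separate reactants to the bicyclic product. The optimisations themselves lead to a reaction energy of -43.4 kcal/mol in electronic energy between the separate, relaxed molecules of the two sides at B3LYP-D3(BJ)/def2-SVP in the gas phase. The single points yield a reaction energy of -45.3 kcal/mol in electronic energy between the separate, relaxed molecules of the two sides at M06-2X/6-311+G(d,p)//B3LYP-D3(BJ)/def2-SVP in the gas phase. After that we have a reaction energy of -44.9 kcal/mol in electronic energy between the separate, relaxed molecules of the two sides at ωB97M-V/def2-TZVP//B3LYP-D3(BJ)/def2-SVP in the gas phase. The list closes with a reaction energy of -44.4 kcal/mol in electronic energy between the separate, relaxed molecules of the two sides at ωB97X-D/def2-TZVP//B3LYP-D3(BJ)/def2-SVP in the gas phase.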